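What could the forecaster see, and what could it not? It had the drawn structures and the two bonds that change. What it lacked was any energy, any length and any charge from the calculation.

The step as drawn is `CC(=O)c1cc[n:2]cc1.N#C[CH2:4][Br:3]>>CC(=O)c1cc[n+:2]([CH2:4]C#N)cc1.[Br-:3]`. As drawn, from left to right, this step is a Menshutkin-type alkylation of an azine or azole at nitrogen by an alkyl halide. Partner A is `CC(=O)c1cc[n:2]cc1`, which bears N2, and partner B is `N#C[CH2:4][Br:3]`, which bears Br3 and C4. Partner A is a six-membered ring with an acetyl group. That group stands on the ring carbon opposite N2. In partner B, C4 is a methylene carbon that carries Br3 and a cyano group. N2-C4 forms and C4-Br3 breaks.

What could be argued from that alone? The forecaster reasoned that the cyano group would make C4 more electrophilic. It expected the acetyl group to withdraw electron density from the ring and to leave the lone pair of N2 less available. The forecaster judged that this would raise the barrier somewhat and that N2 would stay a competent nucleophile. One would then expect C4-Br3 to be stretched beyond its normal length at the saddle point. N2-C4 should remain clearly longer there than the finished bond. The forecaster concluded that a substitution on such an activated carbon should look roughly balanced, so the transition state would be central.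

Each of those claims needs its own number, and the shape of the path has to be settled ahead of them. Along the path the bonds change in one stage.

Now the bond that goes. The calculation starts from C4-Br3 measuring 1.98 Å at the reactant end of the path. The optimised saddle point has C4-Br3 measuring 2.44 Å at the transition state. The forecast of 2.42 Å for C4-Br3 proved 0.02 Å too short, which counts as a hit.

And the bond that arrives? The finished structure has N2-C4 measuring 1.48 Å at the product end of the path. The saddle point has N2-C4 measuring 2.12 Å at the transition state. The forecast of 2.10 Å for N2-C4 proved 0.02 Å too short, which counts as a hit.

Two lengths say nothing yet about the look of the saddle point, and a second measure is needed beside them. Charges are IAO charges and bond orders are Wiberg bond orders in the IAO basis, at B3LYP-D3(BJ)/ma-def2-SVP (with p functions on hydrogen). The transition state has N2-C4 with a bond order of 0.33 at the transition state and C4-Br3 with a bond order of 0.50. Against the two ends of the path, N2-C4 has made 34% of its change in bond order, and C4-Br3 has made 49% of its change in bond order. The two forming and breaking bonds have made 42% of their change in bond order on average. The blind forecast that the transition state would be central holds: the saddle point is central.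

Next, how much charge has moved by then, and in which direction? Partner A has given up 0.33 e of charge at the transition state, and partner B has taken up 0.33 e of charge at the transition state. Which atoms carry the change? For the leaving atom, the calculation sets -0.05 e on Br3 at the reactant end of the path beside -0.52 e on Br3 at the transition state. For the attacking atom, it sets -0.29 e on N2 at the reactant end of the path beside -0.15 e on N2 at the transition state. For the carbon between them, it sets -0.30 e on C4 at the reactant end of the path beside -0.16 e on C4 at the transition state.

Which of the two frontier pairings lies closer? The gap from the HOMO of partner A to the LUMO of partner B at B3LYP-D3(BJ)/ma-def2-SVP (with p functions on hydrogen), 5.7 eV, and the gap from the HOMO of partner B to the LUMO of partner A at B3LYP-D3(BJ)/ma-def2-SVP (with p functions on hydrogen), 5.8 eV, are about the same.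

That leaves the energies, and a sceptic asks at once what they are counted in and from where. Energies are given in free energy (low modes after Grimme, 1 M) at ωB97M-V/def2-TZVP//B3LYP-D3(BJ)/ma-def2-SVP (with p functions on hydrogen) in a conductor-like polarizable continuum model of acetonitrile and a barrier is counted from the complex of the two partners, unless something else is named; the geometries were optimised in that medium too.

Who pays for reaching the saddle point, and which partner pays the greater share? The electronic distortion energy of partner A at B3LYP-D3(BJ)/ma-def2-SVP (with p functions on hydrogen) in a conductor-like polarizable continuum model of acetonitrile, 0.5 kcal/mol, is smaller than that of partner B, 22.2 kcal/mol. How does that cost stand against what the partners gain from each other? The 0.5 kcal/mol of electronic energy to distort partner A, the 22.2 kcal/mol of electronic energy to distort partner B and the electronic interaction energy of -12.2 kcal/mol between them add up to the barrier of 10.5 kcal/mol in electronic energy above the separated molecules at B3LYP-D3(BJ)/ma-def2-SVP (with p functions on hydrogen) in a conductor-like polarizable continuum model of acetonitrile.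

What lies on the far side of the saddle point? The path closes with a -11.1 kcal/mol reaction energy between the minima at the two ends of the path, in free energy (low modes after Grimme, 1 M) at ωB97M-V/def2-TZVP//B3LYP-D3(BJ)/ma-def2-SVP (with p functions on hydrogen) in a conductor-like polarizable continuum model of acetonitrile.

One question remains open: how high is the climb from the complex? The calculation gives a barrier of 21.5 kcal/mol above the complex of the two partners, in free energy (low modes after Grimme, 1 M) at ωB97M-V/def2-TZVP//B3LYP-D3(BJ)/ma-def2-SVP (with p functions on hydrogen) in a conductor-like polarizable continuum model of acetonitrile. The blind forecast of 19.0 kcal/mol for the barrier in free energy (low modes after Grimme, 1 M) above the complex of the two partners at ωB97M-V/def2-TZVP//B3LYP-D3(BJ)/ma-def2-SVP (with p functions on hydrogen) in a conductor-like polarizable continuum model of acetonitrile proved 2.5 kcal/mol too low.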